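A: The problem as set: for the step `C=[CH:9][NH:1][C:4](N)=[CH2:7]>>[H]/[N:1]=[C:4](\N)[CH2:7][CH:9]=C`, how high is the barrier above the reactant, and where between reactant and product does the transition state stand?

The energies are electronic energies at B3LYP-D3/TZVP in the gas phase, each side as the set optimised it: the energies and the saddle point come from the RGD1 data set, which assigned the saddle point to this reaction with a trained classifier and reports no path followed from it at a DFT level. Ours are the bond orders (Wiberg, IAO basis) and the IAO charges, at B3LYP-D3(BJ)/def2-SVP on the set's geometries.

B: Read the structures before anything else.

A: In the reactant C9, the inner carbon of the vinyl group, is bonded to N1. N1 is bonded to C4, which carries an amino group and a double bond to C7. In the product C9 is bonded to C7. So C9-C7 forms and N1-C9 breaks. N1-C4 rises to a double bond, and C4-C7 drops to a single bond. The reacting atoms C9, N1, C4 and C7 make a ring of four atoms at the transition state.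

B: What would one expect for the height?

A: The forecaster reasoned that a shift of a carbon group around so small a ring should be costly. It reasoned that the vinyl group could use its pi system, so that C7 would attack C9 like a nucleophile. The amino group on C4 was thought to help somewhat. The forecaster argued that the vinyl group would have nothing to take up negative charge, so the barrier should stay high.

B: And the geometry?

A: The forecaster pictured C9 bridging N1 and C7. It expected a stretched bond to nitrogen and a somewhat longer forming bond to carbon.

B: Now the energies.

A: The calculation finds a barrier above the reactant that comes to 62.9 kcal/mol. On that height, the blind forecast of 62.0 kcal/mol for the barrier came out 0.9 kcal/mol too low, which counts as a hit. The product side comes with a reaction energy of -9.1 kcal/mol, and the way back has a reverse barrier above the product that comes to 72.0 kcal/mol.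

B: The two distances?

A: The optimised saddle point shows lengths of 1.80 Å for C9-C7 and 1.59 Å for N1-C9 at the transition state. For the new bond, the forecast of 1.90 Å for C9-C7 came out 0.10 Å too long, which counts as a hit. The forecast of 1.75 Å for N1-C9 came out 0.16 Å too long.

B: How far has each bond come?

A: By bond order, C9-C7 has made 67% of its change in bond order, and N1-C9 has made 34% of its change in bond order. As to position, this is a central transition state.

In short: a barrier of 62.9 kcal/mol above the reactant at B3LYP-D3/TZVP; a central transition state.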